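`C[Si:4](C)(C)[C@@H:3]1[CH:7]=[CH:1][CH:2]=[C:9]1c1ccco1>>C[Si:4](C)(C)[C@:9]1(c2ccco2)[CH:3]=[CH:7][CH:1]=[CH:2]1`

`C[Si:4](C)(C)[C@@H:3]1[CH:7]=[CH:1][CH:2]=[C:9]1OC(F)(F)F>>C[Si:4](C)(C)[C@:9]1(OC(F)(F)F)[CH:3]=[CH:7][CH:1]=[CH:2]1`

Read from left to right, both reactions drawn here are of one class: each is a [1,5]-sigmatropic shift of a silyl group around a cyclopentadiene ring.

The single change between the two structures is the group on C9. The 2-furyl member carries there a furan ring, attached through the ring carbon next to the ring oxygen; the trifluoromethoxy member carries an oxygen that links C9 to a carbon bearing three fluorine atoms. Each reactant is a cyclopentadiene, a ring of five carbons, with a trimethylsilyl group attached. In both members C3 is the saturated ring carbon, bearing one hydrogen and the silicon atom Si4, and C9 is its neighbour in the ring. The ring double bonds of the reactants are C1-C7 and C9-C2. In both reactions the Si4-C9 bond forms and the Si4-C3 bond breaks. C3-C7 and C2-C1 each rise to a double bond; C9-C2 and C1-C7 each drop to a single bond. The varied group thus sits directly on an atom that gains a bond, namely the silicon's new point of attachment. Each product is again a cyclopentadiene, with C9 as its saturated ring carbon, holding both the trimethylsilyl group and the varied group, while C3 bears one hydrogen and belongs to a ring double bond.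

For either member a barrier is the height above the reactant at its lowest located minimum; the geometries come from B3LYP-D3(BJ)/def2-SVP for both levels; which barrier is the lower is said only for gaps over 1.0 kcal/mol; the numbers compared are electronic energies in the gas phase.

At B3LYP-D3(BJ)/def2-SVP the barrier is 17.4 kcal/mol for the 2-furyl member and 20.1 kcal/mol for the trifluoromethoxy member; the gap is 2.7 kcal/mol, and the lower barrier is the 2-furyl member's.

The barriers at B3LYP-D3(BJ)/def2-TZVP are 17.9 kcal/mol for the 2-furyl member and 19.5 kcal/mol for the trifluoromethoxy member: the two lie 1.6 kcal/mol apart, and the 2-furyl member has the lower barrier.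

The 2-furyl member's barrier moves by +0.5 kcal/mol from B3LYP-D3(BJ)/def2-SVP to B3LYP-D3(BJ)/def2-TZVP, the trifluoromethoxy member's by -0.6 kcal/mol; the gap between the two, counted as the trifluoromethoxy member's barrier less the 2-furyl member's, changes from +2.7 kcal/mol to +1.6 kcal/mol, by 1.1 kcal/mol.

Over 132 counted pairs, made of 107 reactions of this class, a gap moves by 0.3 kcal/mol in the median where a barrier moves by 0.4 kcal/mol (sizes alone), and by 0.6 kcal/mol or less in eight pairs of ten; the order that is called at B3LYP-D3(BJ)/def2-SVP, in 98 pairs, stands at B3LYP-D3(BJ)/def2-TZVP in 93, is turned round in none and is too close to call in 5; this pair is among those counted.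

As for a further pair of this class, take the gap at B3LYP-D3(BJ)/def2-SVP as the estimate of the gap at B3LYP-D3(BJ)/def2-TZVP, usually to within 0.6 kcal/mol; a single barrier moves further, though by less than twice as much: 0.4 kcal/mol in the median against 0.3 kcal/mol; these numbers are on the change of level alone, not on how true either level is.

The gap of this pair moves by 1.1 kcal/mol, which lies beyond the 0.6 kcal/mol of eight in ten; the pair's order holds: the 2-furyl member has the lower barrier at B3LYP-D3(BJ)/def2-SVP and at B3LYP-D3(BJ)/def2-TZVP.

How often such an estimate holds was counted on some computed cases of the class; for further cases it may hold less often.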